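The forecaster had the structures and the list of changing bonds to work from, and no number from the calculation. It could see neither a barrier nor a length. The reaction as drawn is `c1cc(F)ccc1COc1cc2c(cc1)[c:6]([Cl:5])ccn2.c1(F)cc[c:9]([O-:2])cc1>>Fc1cc[c:9](cc1)[O:2][c:6]1ccnc2c1ccc(OCc1ccc(F)cc1)c2.[Cl-:5]`. The drawing shows an attack of an anion at an aromatic carbon that bears a halogen. The substrate carries chlorine on C6, in a ring that also holds a nitrogen, and the 4-fluorophenoxide carries its negative charge on O2. As drawn, C6-O2 forms and C6-Cl5 breaks, and Cl5 leaves as chloride.

The forecaster reasoned that C6 should be open to attack because negative charge placed in the ring could flow onto the ring nitrogen. The forecaster judged the phenoxide a soft and fairly weak nucleophile. Its oxygen would have to give up much of its delocalization to bond with C6. Chloride should be a good leaving group, and the forecaster expected the step to give off energy overall. The forecaster concluded that the barrier should lie above that of a hard alkoxide and below that of a neutral nucleophile. The forecaster pictured C6-O2 in the transition structure as partly formed, longer than an aryl ether bond. C6-Cl5 should be somewhat stretched, because the carbon would have rehybridized and the chlorine would have begun to leave.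

Now for the calculation. Energies and coordinates come from a neural network potential named OrbMol v2. The measure is gas-phase electronic energy, from the complex of the two partners. For the attack on C6 the calculation arrives at an 11.1 kcal/mol barrier. The blind forecast of 15.0 kcal/mol for the barrier lies 3.9 kcal/mol over the calculated value. The step as a whole comes with a reaction energy that comes to -22.2 kcal/mol from start to end of the path, the products staying together as one complex. Just one starting conformer and arrangement of the partners was followed.

Next come the bonds that change. Wiberg bond orders and charges come from GFN2-xTB. The computation gives a bond order of 0.41 for C6-O2 at the transition state beside a bond order of 0.91 for C6-Cl5. On the phenoxide side stands a bond order of 1.22 for C9-O2. Between the two partners, the 4-fluorophenoxide has given up electron density at the transition state, and the substrate has taken up electron density at the transition state.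

For scale, the two outer structures show C6-Cl5 of length 1.74 Å at the path's reactant end and C6-O2 measuring 1.37 Å at the path's end. Turning to the new bond, the computed structure has C6-O2 at 1.85 Å in the transition structure. The guess of 1.85 Å for C6-O2 is exactly the calculated value. The bond to chlorine comes in with a C6-Cl5 distance of 1.78 Å at the saddle point. The guess of 2.05 Å for C6-Cl5 is 0.27 Å longer than the calculated value. The potential was trained to match ωB97M-V in def2-TZVPD. The energy of the saddle point was lowered by three tenths of a kcal/mol, a shift fitted to DFT on like steps.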